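`C/[N:8]=[CH:3]/[CH:5]=[CH:1]\[O:4][C:2](=O)c1cc(F)cc(F)c1>>C[N:8](/[CH:3]=[CH:5]\[CH:1]=[O:4])[C:2](=O)c1cc(F)cc(F)c1`

`C[Si](C)(C)C[C:2](=O)[O:4]/[CH:1]=[CH:5]\[CH:3]=[N:8]\C>>C[Si](C)(C)C[C:2](=O)[N:8](C)/[CH:3]=[CH:5]\[CH:1]=[O:4]`

The two reactions shown share their class: either one, taken from left to right as drawn, is a 1,5-shift of an acyl group from oxygen to nitrogen.

Both the 3,5-difluorophenyl member and the (trimethylsilyl)methyl member are built on one chain of atoms, N8, C3, C5, C1 and O4, with a methyl group on N8 and the acyl carbon C2 attached to an end of the chain. On the left-hand side of each member stands an enol ester that also holds an imine: C2 carries its carbonyl oxygen and is bonded to O4, C1 and C5 are joined by a carbon-carbon double bond, and C3 and N8 by the double bond of the imine. On the right-hand side stands an amide with an aldehyde group at the far end of the chain. The right-hand side has the new bond N8-C2, and O4-C2 is lost. N8-C3 drops to a single bond, C3-C5 rises to a double bond, C5-C1 drops to a single bond and C1-O4 rises to a double bond. The one group changed from member to member stands on C2, an atom whose bonds change, on both sides. In the 3,5-difluorophenyl member a ring carbon is bonded directly to C2, and the two fluorine atoms lie further off on that ring. In the (trimethylsilyl)methyl member a methylene carbon is bonded to C2, and the silicon atom with its three methyl groups lies further off, on that methylene carbon.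

Reaction energies are ranked with their signs, the more negative being the lower, and not ranked at 1.0 kcal/mol or less apart; one definition serves both members: right-hand side less left-hand side, taken between the reactant and the product, each at its lowest located minimum; only the medium changes; the reaction energies stay electronic and at B3LYP-D3(BJ)/def2-SVP; the structures of reactants and products were optimised once, in the gas phase, and both media use them. The 3,5-difluorophenyl member has a reaction energy of -6.1 kcal/mol in the gas phase, the (trimethylsilyl)methyl member one of -6.1 kcal/mol, one and the same value to the tenth: no lower member is named. In a conductor-like polarizable continuum model of acetonitrile the reaction energy of the 3,5-difluorophenyl member is -7.6 kcal/mol and that of the (trimethylsilyl)methyl member -9.7 kcal/mol: the (trimethylsilyl)methyl member is lower in reaction energy by 2.1 kcal/mol. The (trimethylsilyl)methyl member's reaction energy less the 3,5-difluorophenyl member's equals the energy of an exchange on paper, in which the (trimethylsilyl)methyl member's reaction runs forwards and the 3,5-difluorophenyl member's backwards. The shifts from the gas phase to the conductor-like model of acetonitrile are -1.5 kcal/mol (the 3,5-difluorophenyl member) and -3.6 kcal/mol (the (trimethylsilyl)methyl member); that takes the difference from 0.0 kcal/mol to -2.1 kcal/mol: a change of 2.1 kcal/mol. The count for this class covers 168 pairs built from 147 reactions: one reaction energy shifts by 2.0 kcal/mol and a pair's difference by 1.1 kcal/mol (median sizes); in eight pairs out of ten the difference changes by 2.2 kcal/mol at most; for the 107 pairs that can be ranked in the gas phase, the ranking in the conductor-like model of acetonitrile is the same in 82, reversed in 2 and too close to call in 23; this pair is one of the pairs counted for the class. Given a further pair from this class, estimate the difference in the conductor-like model of acetonitrile by the one in the gas phase; eight times out of ten the two lie within 2.2 kcal/mol; the ranking is kept in 82 of 107 ranked pairs; one reaction energy alone shifts by 2.0 kcal/mol in the median, more than the 1.1 kcal/mol of a difference but short of double; agreement between the two settings is counted; the accuracy of the continuum model is a separate matter. The rule, applied to this pair, misses by 2.1 kcal/mol, within the 2.2 kcal/mol allowed; no ranking can be given in the gas phase; in the conductor-like model of acetonitrile the (trimethylsilyl)methyl member is the lower.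

How often such an estimate holds was counted on some computed cases of the class; for further cases it may hold less often.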